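`CC/[N:3]=[C:6](\c1ccco1)[N:7](C)[C:5](C)=O>>CC[N:3](/[C:6](c1ccco1)=[N:7]/C)[C:5](C)=O`

`CC/[N:3]=[CH:6]/[N:7](C)[C:5](C)=O>>CC[N:3](/[CH:6]=[N:7]/C)[C:5](C)=O`

Each of the two reactions drawn here, read from left to right, is a 1,3-shift of an acyl group between the two nitrogens of an amidine.

The one change: C6 carries a 2-furyl group in the 2-furyl member and a hydrogen atom in the hydrogen member. Everything else in the two drawings is alike. Each reactant has an ethyl group on N3, a double bond between N3 and C6, and a single bond from C6 to N7. N7 carries a methyl group and an acetyl group, whose carbonyl carbon is C5. For both members, C5-N3 forms and C5-N7 breaks, so the acetyl group passes intact from N7 to N3. In the same step, C6-N3 drops to a single bond and N7-C6 rises to a double bond. The 2-furyl group is a five-membered ring of four carbons and one oxygen, attached through the ring carbon next to that oxygen. Note where it sits: C6 has no drawn bond that forms or breaks, but it is bonded directly to N3 and N7, the two atoms that exchange C5. Each product has the ethyl group, the acetyl group and C6 on N3, with N7 double-bonded to C6 and carrying just its methyl group. C6 keeps its 2-furyl group or hydrogen atom throughout.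

Every barrier below is computed at B3LYP-D3(BJ)/def2-SVP in the gas phase; one set of geometries, from B3LYP-D3(BJ)/def2-SVP, serves both kinds of energy, and the harmonic frequencies come from there too; a gap is called only where it is larger than 1.0 kcal/mol; the two barriers have one kind of zero: the reactant at its lowest located minimum; the free energies are for 298.15 K, each molecule taken as an ideal gas at 1 atm.

The 2-furyl member comes to a barrier of 30.6 kcal/mol in electronic energy, the hydrogen member to one of 40.8 kcal/mol; between the two lies a gap of 10.2 kcal/mol, the 2-furyl member being the lower.

For the 2-furyl member the barrier in free energy is 29.4 kcal/mol, for the hydrogen member it is 39.2 kcal/mol, a gap of 9.8 kcal/mol with the 2-furyl member as the lower.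

With the change of the kind of energy the 2-furyl member's barrier moves by -1.2 kcal/mol and the hydrogen member's by -1.6 kcal/mol; the gap between the two, counted as the hydrogen member's barrier less the 2-furyl member's, changes from +10.2 kcal/mol to +9.8 kcal/mol, by 0.4 kcal/mol.

For the 71 pairs counted in this class, which 64 reactions make up, the same change of the kind of energy moves a barrier by 1.5 kcal/mol in the median and a pair's gap by 0.6 kcal/mol, sizes without sign; eight of ten gaps move by 0.9 kcal/mol or less; of the 50 pairs whose gap is called in electronic energy, the order is kept in free energy by 47, turned round by none and too close to call for 3; this pair is among those counted.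

Turning to a further pair of the class, carry the gap over from electronic energy to free energy unchanged and allow 0.9 kcal/mol, which covers eight cases of ten; a barrier by itself moves by 1.5 kcal/mol in the median, at least twice as far as a gap (0.6 kcal/mol); what is counted is how the change of the kind of energy carries through a pair, not the error of the harmonic treatment.

The gap of this pair moves by 0.4 kcal/mol, which lies within the 0.9 kcal/mol of eight in ten; and the order stands: the lower barrier is the 2-furyl member's in electronic energy and in free energy.

How often such an estimate holds was counted on some computed cases of the class; for further cases it may hold less often.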